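The question is which bonds the step `O=[N+]([O-])[c:9]1nc[cH:6][n:7][n:2]1.COc1cccc([C:4]#[CH:5])c1>>COc1cccc(-[c:4]2[cH:6]cn[c:9]([N+](=O)[O-])[cH:5]2)c1.[N:7]#[N:2]` makes and breaks, and where its barrier stands in two kinds of calculation and among its like. The bonds to be made are C9-C5 and C6-C4; the bonds to be broken are C9-N2 and N7-C6. As drawn, from left to right, this step is a Diels-Alder reaction of a triazine or pyridazine with an alkyne in which dinitrogen leaves in the same kinetic step. From the saddle point the path followed at this level leads down to the aromatic ring and dinitrogen and passes the bicyclic adduct's geometry without stopping at a minimum. One reactant, `O=[N+]([O-])[c:9]1nc[cH:6][n:7][n:2]1`, is a six-membered ring with three nitrogen atoms. C9 bears the nitro group and is bonded to N2 and to an unlabelled ring nitrogen; N2 is bonded to N7, and N7 to C6, which bears a hydrogen. Another ring carbon, also bearing a hydrogen, links C6 to the unlabelled nitrogen. C9 and C6 thus stand opposite each other in the ring. The other reactant, `[CH:5]#[C:4]c1cccc(OC)c1`, is a terminal alkyne: C5 bears a hydrogen, and C4 bears a benzene ring with a methoxy group meta to the alkyne. In the product `COc1cccc(-[c:4]2[cH:6]cn[c:9]([N+](=O)[O-])[cH:5]2)c1`, C9-C5 and C6-C4 close a new pyridine ring, in which C9 bears the nitro group next to the ring nitrogen and C4 bears the methoxyphenyl ring. C5-C4, drawn as a triple bond in the alkyne, is a ring bond of the pyridine. The other product is `[N:7]#[N:2]`, with a triple bond between N2 and N7. Gas phase, electronic energies, barriers from the separated molecules; the geometries come from B3LYP-D3(BJ)/def2-SVP. From M06-2X/def2-TZVP to ωB97M-V/def2-TZVP this step's barrier goes from 20.0 kcal/mol to 19.4 kcal/mol: by -0.6 kcal/mol. In its class the 296 steps computed alike have a median move of -0.5 kcal/mol; the middle eight tenths reach from -1.0 kcal/mol to -0.1 kcal/mol: this step lies inside that span. In the median the class hardly moves, by -0.5 kcal/mol: what matters is the allowance; for a next step computed alike, put the ωB97M-V/def2-TZVP barrier at the M06-2X/def2-TZVP barrier plus the class's median, allowance 0.5 kcal/mol: it held in eight of ten or more of these steps. With nothing added this step's barriers at M06-2X/def2-TZVP and at ωB97M-V/def2-TZVP lie 0.6 kcal/mol apart; with the median added the sum reads 19.5 kcal/mol and misses by 0.1 kcal/mol: within the allowance. This step is not among the 296 steps counted.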